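`C[C:7](=O)[C@:9]1(C(F)F)[CH:4]=[CH:3][CH:6]=[CH:8]1`

A: The first thing the forecaster looked at was the acetyl carbon C7 in `C[C:7](=O)[C@:9]1(C(F)F)[CH:4]=[CH:3][CH:6]=[CH:8]1>>C[C:7](=O)[C@H:4]1[C:9](C(F)F)=[CH:8][CH:6]=[CH:3]1`.

A: As drawn, from left to right, this step is a [1,5]-sigmatropic shift of an acyl group around a cyclopentadiene ring.

B: Which bonds have to change, going by the drawing?

A: C7-C9 breaks and C7-C4 forms. C9 starts as the ring carbon that carries both the acetyl group and the difluoromethyl group. In the product, C4 carries the acetyl group and a hydrogen, and C9 is an alkene carbon. C9-C8 and C3-C6 are drawn double in the product, and C4-C3 and C6-C8 are drawn single there.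

B: What picture came from that?

A: The forecaster pictured a bridged transition state with C7 above the edge shared by C9 and C4.

B: And what about the barrier?

A: The forecaster reasoned that the carbonyl group could hold extra electron density at the transition state. It argued that this would bring the barrier below that of a plain alkyl shift. It thought that the difluoromethyl group would push the barrier slightly downward, because C9 should be eager to shed the acetyl group.

B: What about the two partial bonds to C7?

A: The forecaster expected both to be long. It expected C7-C9 to be a little shorter than C7-C4, because the transition state should come short of the midpoint of the rearrangement. The forecaster concluded that the transition state would be central.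

B: Now the calculation. How high is the climb?

A: For the energies, what follows is electronic energy at PBE0-D3(BJ)/def2-SVP on geometries from B3LYP-D3(BJ)/def2-SVP in the gas phase wherever nothing else is named, with each barrier counted from the minimum at the reactant end of the path. The calculation gives a barrier of 22.5 kcal/mol in electronic energy above the minimum at the reactant end of the path at PBE0-D3(BJ)/def2-SVP//B3LYP-D3(BJ)/def2-SVP in the gas phase. The blind forecast of 21.0 kcal/mol for the barrier in electronic energy above the minimum at the reactant end of the path at PBE0-D3(BJ)/def2-SVP//B3LYP-D3(BJ)/def2-SVP in the gas phase was 1.5 kcal/mol too low, which counts as a hit.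

B: And the two ends of the path?

A: Between them lies a reaction energy of -2.6 kcal/mol in electronic energy between the minima at the two ends of the path at PBE0-D3(BJ)/def2-SVP//B3LYP-D3(BJ)/def2-SVP in the gas phase.

B: What does the optimised transition state look like?

A: It has a single imaginary frequency of 509i cm-1. The new bond shows a C7-C4 distance of 2.01 Å at the transition state, and the product has a C7-C4 distance of 1.55 Å at the product end of the path. The blind forecast of 2.15 Å for C7-C4 at the transition state was 0.14 Å too long, which counts as a hit.

B: And the bond that breaks?

A: From a C7-C9 distance of 1.56 Å at the reactant end of the path, the structure reaches a C7-C9 distance of 2.01 Å at the transition state. The forecast of 2.05 Å for C7-C9 was 0.04 Å too long, which counts as a hit. Side by side, C7-C4 at the transition state, 2.01 Å, and C7-C9, 2.01 Å, are about the same.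

B: How far has each bond come?

A: By bond order is meant the Wiberg bond order in the IAO basis, by charge the IAO charge, at B3LYP-D3(BJ)/def2-SVP. The structure carries a bond order of 0.35 for C7-C4 at the transition state and a bond order of 0.36 for C7-C9. Around the ring there stand a bond order of 1.33 for C9-C8 and a bond order of 1.40 for C3-C6, and the other two ring bonds carry a bond order of 1.39 for C4-C3 and a bond order of 1.45 for C6-C8.

B: And in terms of progress?

A: C7-C4 has made 38% of its change in bond order, and C7-C9 has made 61% of its change in bond order. The two forming and breaking bonds have made 49% of their change in bond order on average. The blind forecast that the transition state would be central holds: the transition state is central.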